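Which bonds have to be made and broken in `Cc1ccc([N+:7](=[CH2:1])[CH-:9]/[CH:6]=[CH:10]\[CH3:5])cc1>>Cc1ccc([N:7]([CH3:1])/[CH:9]=[CH:6]\[CH:10]=[CH2:5])cc1`?

The step drawn here, read from left to right, is a [1,6] shift of hydrogen from a methyl group, cis to the dipole on the far carbon of the vinyl group, to the methylene end of a vinyl azomethine ylide, giving an N-methyl-1-aminodiene.

One bond forms and one breaks. H5-C1 is new on the product side, and H5-C5 is gone.

What stands on each side? The reactant is the ylide, one molecule with two formal charges: the plus on N7 and the minus on C9. The product is the aminodiene, one molecule with no formal charge on any atom, and N7 there is a neutral amine nitrogen.

How far apart are the two reacting carbons? The path through the bonds runs C5, C10, C6, C9, N7, C1, which makes six atoms counted from end to end.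

What sits at those two carbons? In the ylide, C1 carries two hydrogens and no carbon substituent, and C5 carries three hydrogens, of which H5 is one. In the aminodiene, C1 is a methyl carbon with the former H5 as its third hydrogen, and C5 is a methylene end with two hydrogens.

What becomes of the bonds between them? N7-C1 drops to a single bond. C5-C10 rises to a double bond, C10-C6 drops to a single bond, and C6-C9 rises to a double bond.

A single level serves throughout, B3LYP-D3(BJ)/def2-SVP in the gas phase, for geometries and harmonic frequencies too; the class is one in which one molecule becomes another; a reaction energy here is the product side's energy less the reactant side's, taken between the reactant and the product, each at its lowest located minimum; 298.15 K, every species an ideal gas at 1 atm; the entropy term means minus the temperature times the entropy of the product side less that of the reactant side, so lost entropy shows as a plus.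

In electronic energy the reaction energy is -24.5 kcal/mol, in free energy -22.7 kcal/mol: this step's correction comes to +1.8 kcal/mol.

By itself the entropy term is +0.7 kcal/mol: no molecule is gained or lost, so almost none of the free motion becomes vibration, or vibration free motion; zero-point energy and thermal enthalpy make up the other +1.1 kcal/mol of the correction.

Over 17,607 computed steps of every class in which one molecule becomes another (up to 26 non-hydrogen atoms), the correction has a median of +0.1 kcal/mol, and four in five lie between -1.6 kcal/mol and +3.1 kcal/mol; so the rule by the count of molecules reads, for a step of no known class: its electronic reaction energy unchanged, with 3.0 kcal/mol as the margin.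

In this class by itself 127 steps are counted: a median correction of +1.4 kcal/mol, with four in five from +0.3 kcal/mol to +2.5 kcal/mol; this step lies inside that range.

To estimate the reaction energy in free energy of a further step of this class, add 1.4 kcal/mol to its electronic reaction energy and allow a margin of 1.1 kcal/mol, and at least four in five of the counted corrections lie that near the median; the margins told here describe the correction's spread, not the reaction energy's accuracy; 1.1 kcal/mol on a median correction of 1.4 kcal/mol: more than half: what the class adds for a further step is the direction of the correction more than a number.

Here the rule by the count of molecules leaves -24.5 kcal/mol as it stands, and the calculation gives -22.7 kcal/mol: a gap of 1.8 kcal/mol, inside that rule's margin of 3.0 kcal/mol.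

With the class known, -24.5 kcal/mol plus 1.4 kcal/mol comes to -23.1 kcal/mol, which leaves 0.4 kcal/mol to the computed -22.7 kcal/mol, inside the class's margin of 1.1 kcal/mol; the nearer estimate is the class's.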